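In `CC(C)C(=O)[C@@H]1C[C@H:6]2[CH:3]=[CH:7][C@@H:8]1[N:1]=[N:4]2` the reacting atoms can be picked out by eye. C6 and C8 are the two bridgehead carbons. N1 sits on C8 and N4 sits on C6, with a double bond between the two nitrogens. C3 and C7 are the alkene bridge, C3 bonded to C6 and C7 bonded to C8. On its remaining ring side, C6 carries a methylene. The ring neighbour of C8 is the carbon that bears the ketone, and the ketone carbonyl carries an isopropyl group. The ketone therefore stands next to a reacting atom.

The whole change is drawn as `CC(C)C(=O)[C@@H]1C[C@H:6]2[CH:3]=[CH:7][C@@H:8]1[N:1]=[N:4]2>>CC(C)C(=O)[C@@H]1C[CH:6]=[CH:3][CH:7]=[CH:8]1.[N:4]#[N:1]`. The step drawn here, read from left to right, is a retro-Diels-Alder loss of dinitrogen from the bicyclic adduct of an azine and an alkene.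

Two bonds break, C6-N4 and N1-C8, and dinitrogen leaves. C6-C3 and C8-C7 each rise to a double bond, C7-C3 drops to a single bond, and N4-N1 rises to a triple bond. A ring of six carbons with two double bonds remains, with the ketone still on the carbon next to C8.

The saddle point and the minima on both sides were optimised at B3LYP-D3(BJ)/def2-SVP. How high is that saddle point above the reactant, what does the reaction energy come to, and how far do those numbers differ from level to level? Barriers are counted from the reactant at its lowest located minimum; unless something else is named they are given in electronic energy, in the gas phase, at B3LYP-D3(BJ)/def2-SVP. The calculation gives a 6.9 kcal/mol barrier in electronic energy above the reactant at its lowest located minimum at B3LYP-D3(BJ)/def2-SVP in the gas phase. For the loss of dinitrogen, the step comes out with a reaction energy of -34.6 kcal/mol in electronic energy between the separate, relaxed molecules of the two sides at B3LYP-D3(BJ)/def2-SVP in the gas phase.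

The other levels are single points on those structures. Begin with B3LYP-D3(BJ)/6-31G(d), where the basis set is swapped. Here the step has a 6.5 kcal/mol barrier in electronic energy above the reactant at its lowest located minimum at B3LYP-D3(BJ)/6-31G(d)//B3LYP-D3(BJ)/def2-SVP in the gas phase. Its overall balance is a reaction energy of -33.0 kcal/mol in electronic energy between the separate, relaxed molecules of the two sides at B3LYP-D3(BJ)/6-31G(d)//B3LYP-D3(BJ)/def2-SVP in the gas phase. From B3LYP-D3(BJ)/def2-SVP to B3LYP-D3(BJ)/6-31G(d)//B3LYP-D3(BJ)/def2-SVP the barrier, counted from the reactant at its lowest located minimum, moves by 0.4 kcal/mol, which counts as about the same; both barriers are in electronic energy in the gas phase.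

Then comes B3LYP-D3(BJ)/def2-TZVP, with another basis set again. The saddle point now sits at a 5.5 kcal/mol barrier in electronic energy above the reactant at its lowest located minimum at B3LYP-D3(BJ)/def2-TZVP//B3LYP-D3(BJ)/def2-SVP in the gas phase. The step as a whole carries a reaction energy of -40.9 kcal/mol in electronic energy between the separate, relaxed molecules of the two sides at B3LYP-D3(BJ)/def2-TZVP//B3LYP-D3(BJ)/def2-SVP in the gas phase. From B3LYP-D3(BJ)/def2-SVP to B3LYP-D3(BJ)/def2-TZVP//B3LYP-D3(BJ)/def2-SVP the barrier, counted from the reactant at its lowest located minimum, falls by 1.4 kcal/mol; both barriers are in electronic energy in the gas phase.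

The remaining two levels change the method as well. With M06-2X/6-31G(d), the step shows a 9.7 kcal/mol barrier in electronic energy above the reactant at its lowest located minimum at M06-2X/6-31G(d)//B3LYP-D3(BJ)/def2-SVP in the gas phase. Its balance comes to a reaction energy of -33.3 kcal/mol in electronic energy between the separate, relaxed molecules of the two sides at M06-2X/6-31G(d)//B3LYP-D3(BJ)/def2-SVP in the gas phase. From B3LYP-D3(BJ)/def2-SVP to M06-2X/6-31G(d)//B3LYP-D3(BJ)/def2-SVP the barrier, counted from the reactant at its lowest located minimum, rises by 2.8 kcal/mol; both barriers are in electronic energy in the gas phase.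

That leaves M06-2X/6-311+G(d,p). The saddle point here stands at a 9.1 kcal/mol barrier in electronic energy above the reactant at its lowest located minimum at M06-2X/6-311+G(d,p)//B3LYP-D3(BJ)/def2-SVP in the gas phase. The loss of dinitrogen carries a reaction energy of -38.0 kcal/mol in electronic energy between the separate, relaxed molecules of the two sides at M06-2X/6-311+G(d,p)//B3LYP-D3(BJ)/def2-SVP in the gas phase. From B3LYP-D3(BJ)/def2-SVP to M06-2X/6-311+G(d,p)//B3LYP-D3(BJ)/def2-SVP the barrier, counted from the reactant at its lowest located minimum, rises by 2.2 kcal/mol; both barriers are in electronic energy in the gas phase.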